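`C[C:4]#[N+:8][CH2-:5].Fc1ccc([C:3]#[CH:9])cc1`

The bonds to be made are C4-C9 and C5-C3, and the scheme draws none as broken outright: `C[C:4]#[N+:8][CH2-:5].Fc1ccc([C:3]#[CH:9])cc1>>C[C:4]1=[N:8][CH2:5][C:3](c2ccc(F)cc2)=[CH:9]1`. One reactant, `[CH2-:5][N+:8]#[C:4]C`, has the methyl group on C4, which is triple-bonded to the positively charged N8; N8 in turn holds C5, a methylene end with a formal negative charge. The other reactant, `[CH:9]#[C:3]c1ccc(F)cc1`, has the fluorophenyl group on C3, and C9 bears the terminal hydrogen. C4 and C5 are the two termini of the chain through N8, and C9 and C3 are the two carbons of the alkyne, so each terminus takes one alkyne carbon. In the product, `C[C:4]1=[N:8][CH2:5][C:3](c2ccc(F)cc2)=[CH:9]1`, C5 is bonded to C3, which keeps the fluorophenyl group, and C9 is bonded to C4, which keeps the methyl group. C9-C3 and C4-N8 are each drawn triple on the left and double on the right. N8 gains no new partner and stands in the ring between C4 and C5. The product carries a five-membered ring.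

The step drawn here, read from left to right, is a 1,3-dipolar cycloaddition of a nitrile ylide to an alkyne. The path has a single stage. The structures leave two matters open: how high the barrier stands, and where on the path the transition state lies. This discussion stays with one pair of reactants and one path.

For this case, what follows is electronic energy at B3LYP-D3(BJ)/def2-SVP in the gas phase, with each barrier counted from the complex of the two partners, wherever nothing else is named. Throughout, the bond orders are of Wiberg's kind, in the IAO basis. The atoms to watch are C4 and C9, and C5 and C3: 3% of the way along the stretch of the path in which the bonds change, the electronic energy at B3LYP-D3(BJ)/def2-SVP in the gas phase lies 6.9 kcal/mol above the complex of the two partners; C4-C9 measures 2.63 Å (bond order 0.08), C5-C3 measures 2.94 Å (0.05).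

Where does the transition state lie? The transition state comes at 28% of the stretch of the path in which the bonds change. How high does it stand? The calculation gives a barrier of 9.4 kcal/mol above the complex of the two partners, in electronic energy at B3LYP-D3(BJ)/def2-SVP in the gas phase. Beside that value stands a barrier of 11.8 kcal/mol above the complex of the two partners, in electronic energy at ωB97M-V/def2-TZVP//B3LYP-D3(BJ)/def2-SVP in the gas phase. How far have the new bonds C4-C9 and C5-C3 come in bond order at that point? At the transition state the two forming bonds stand, on average, at 18% of their change in bond order; under 40% counts as early and over 60% as late, so it is early; the per cent of the stretch measures something else, the place on the way.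

Return now to C4 and C9, and to C5 and C3: 76% of the way along the stretch of the path in which the bonds change, the electronic energy at B3LYP-D3(BJ)/def2-SVP in the gas phase lies 32.4 kcal/mol below the complex of the two partners; C4-C9 measures 1.80 Å (bond order 0.87), C5-C3 measures 1.96 Å (0.76). From the point at 76% of that stretch the energy has 57.4 kcal/mol yet to fall to the minimum at the product end of the path. The step has a reaction energy that comes to -89.8 kcal/mol between the minima at the two ends of the path, in electronic energy at B3LYP-D3(BJ)/def2-SVP in the gas phase.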